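The bonds to make and break are read from the labels in `C/[N+:9]([CH2-:2])=[CH:3]/C.CCO[C:4]#[CH:7]>>CCO[C:4]1=[CH:7][CH2:2][N:9](C)[C@@H:3]1C`: C3-C4 and C2-C7 form, and no bond is lost outright. As drawn, from left to right, this step is a 1,3-dipolar cycloaddition of an azomethine ylide to an alkyne.

On the left stand two molecules. The ylide `[CH2-:2]/[N+:9](C)=[CH:3]\C` has a chain of three atoms, C2, N9 and C3. C2 is a methylene end with the formal negative charge. N9 has the formal positive charge and a methyl group of its own. C3 carries one hydrogen and a methyl group, and a double bond joins it to N9. The alkyne `[CH:7]#[C:4]OCC` is ethoxyacetylene: C4 carries the ethoxy group through its oxygen, and C7 is the terminal carbon with one hydrogen.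

On the right stands one molecule, `CCO[C:4]1=[CH:7][CH2:2][N:9](C)[C@@H:3]1C`, a ring of five atoms, N9, C2, C7, C4 and C3, with no formal charges. C3-N9 drops to a single bond. C4-C7, triple in the alkyne, is double in the ring, which makes the ethoxy-bearing part an enol ether. C2 is now a ring methylene between N9 and C7. C3 is a stereocentre, bonded to N9, C4, a methyl group and a hydrogen, and the product is drawn as one configuration there.

A reaction energy is the difference between the separate, relaxed molecules of the two sides; the energies are electronic, in the gas phase; both levels are run on one set of geometries, from B3LYP-D3(BJ)/def2-SVP. This step's reaction energy is -93.9 kcal/mol at B3LYP-D3(BJ)/def2-SVP and -96.1 kcal/mol at ωB97M-V/def2-TZVP; that is a shift of -2.2 kcal/mol. Over 482 counted steps of this class, the shift has its median at -3.8 kcal/mol; -5.5 kcal/mol to -1.4 kcal/mol holds eight of ten; this step is among those counted and lies inside that span. Given a further step of the class, the reaction energy at ωB97M-V/def2-TZVP is estimated as the one at B3LYP-D3(BJ)/def2-SVP less 3.8 kcal/mol, with a margin of 2.4 kcal/mol (how far that span reaches from its median); such a margin covers the move from one level to the other and says nothing of the error left at the second. For this step the rule yields -93.9 kcal/mol less 3.8 kcal/mol, that is -97.7 kcal/mol, where ωB97M-V/def2-TZVP gives -96.1 kcal/mol; the difference, 1.6 kcal/mol, is inside the margin.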